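Every bond stays where it is across these steps: each atom keeps its partners from start to end, and you draw both ends alike. What changes is the way the ring systems face each other. Here is `c1c[cH:9][c:1](-[c:8]2[c:7](c(N)nc(-c3ccccc3)[n:5]2)[CH2:6]N)[c:2]([O:3]C)c1`, molecule A, whose moving part is the bond between C1 and C8. Here too is `c1(CC)cccc2[c:14](O[CH3:11])[c:15]([cH:16]cc21)-[c:12]1[c:13](c(c[o:10]1)C)[CH2:18]OC`, molecule B, whose moving part is the bond between C15 and C12. In each the step is the passage of two joined aromatic rings through one plane. Hold that picture in mind as you read the drawings, and watch the atoms beside each axis, which pass each other on the way. The neural network potential OrbMol v2 supplied both geometries and energies.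

What do you find as you walk around each axis? Next to the axis of molecule A, C9 bears a hydrogen, C2 bears a methoxy group, N5 is bare and C7 bears a methylene carbon. Next to the axis of molecule B, C13 bears a methylene carbon, O10 is bare, C14 bears a methoxy group and C16 bears a hydrogen. Set those side by side and the pattern repeats: the methoxy group stands on a ring of carbon atoms alone, and the partner ring has a heteroatom directly beside the axis. Now the differences. In molecule A the methoxy group sits on a benzene ring, and the partner is a pyrimidine ring with the nitrogen N5. In molecule B the methoxy group sits on a naphthalene, and the partner is a furan ring with the oxygen O10. The methylene carbon carries an amino group in molecule A and a methoxy group in molecule B.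

Begin with molecule A. Which atoms meet on the way over? At the saddle point C2 of molecule A faces N5 and C9 faces C7. The twist about C1-C8 of molecule A goes from about 55° in the first minimum to 12° in the transition state and to about 80° in the second minimum. At the transition state the torsion C2-C1-C8-C7 of molecule A comes to 165°. Which contact do you read on the methoxy side? Where C2 of molecule A passes N5, the nearest approach is O3···N5 at 2.54 Å. And on the hydrogen side? Where C9 of molecule A passes C7, the nearest approach is H9···H6 at 1.72 Å. Does the geometry at the axis move as well? C1-C8 of molecule A goes from 1.49 Å in the first minimum to 1.50 Å at the saddle and to 1.49 Å in the second minimum. The angle C9-C1-C8 of molecule A is 119° in the first minimum, 122° at the saddle point and 121° in the second minimum. Now you can turn to the energies. Gas-phase electronic energy is meant, measured from the first minimum. The path runs through a saddle point 17.1 kcal/mol above the start for molecule A. Each barrier comes from one starting conformer only. The step of molecule A ends 2.1 kcal/mol above its start, which leaves a return barrier of molecule A of 15.0 kcal/mol.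

Repeat the same reading on molecule B. Which atoms meet here? At the saddle point C14 of molecule B faces O10 and C16 faces C13. The angle between the two ring planes of molecule B moves from about 45° through 5° in the transition structure to about 70°. The dihedral angle C14-C15-C12-C13 of molecule B is 175° in the transition state. What does the methoxy flank give you? Where C14 of molecule B passes O10, the nearest approach is H11···O10 at 2.54 Å. And the other flank? Where C16 of molecule B passes C13, the nearest approach is H16···H18 at 2.00 Å. Notice the partners: the methoxy oxygen O3 in molecule A, a methyl hydrogen H11 in molecule B. What about the bonds at the axis? C15-C12 of molecule B is 1.47 Å at all three points. In the first minimum the angle C15-C12-O10 of molecule B is 119°, at the transition state 117°, in the second minimum 118°. On the same energy count, the path takes a climb of 4.4 kcal/mol to the saddle point for molecule B. The end minus the start of molecule B is 0.8 kcal/mol, too little to call one the lower. The potential approximates ωB97M-V in def2-TZVPD.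

How do the steps compare? The barrier of molecule A is 12.7 kcal/mol higher than that of molecule B. Read that gap with care, and look again at the drawings: the phenyl and amino groups on the pyrimidine ring of molecule A, the ethyl group on the naphthalene and the methyl group on the furan of molecule B. The molecules differ in more than the groups next to the axis. Keep a last limit in view as well. Each molecule has one computed saddle point here, and others may exist.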